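The cyclopentyl member: `C1CCC(CC[S@@H+:2][SiH2-:6])C1>>C1CCC(CC[S:2][SiH3:6])C1`

The 3-fluorophenyl member: `Fc1cccc(CC[S@@H+:2][SiH2-:6])c1>>Fc1cccc(CC[S:2][SiH3:6])c1`

The two reactions shown share their class: either one, taken from left to right as drawn, is a shift of a hydrogen from sulfur to silicon in the Lewis adduct of a silylene with a single thiol molecule, the second half of the insertion into the S-H bond, computed in the gas phase.

Same in both reactions: the reacting core of S2, Si6 and H2, with a two-carbon chain running off S2 to the group that varies. On the left-hand side of each, S2 has three bonds, to the chain, to H2 and to Si6, and carries a formal positive charge; Si6 has two hydrogens of its own, plus its bond to S2, and carries a formal negative charge. On the right-hand side of each, S2 is neutral with two bonds, to the chain and to Si6; Si6 is neutral too and has three hydrogens, the former H2 among them. One bond is new on the right, Si6-H2, and one is gone, S2-H2, in both reactions. The changed group is the ring at the other end of the chain: the cyclopentyl member has a saturated five-membered carbon ring there, the 3-fluorophenyl member a benzene ring with fluorine meta to the chain. The ring stands on no atom whose bonds change and on no neighbour of one. Two methylene carbons separate it from S2 on both sides of both reactions.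

Lower means more negative or less positive, and a lower member is named only where the two differ by more than 1.0 kcal/mol; the four numbers rest on the structures optimised in the gas phase; one definition serves both members: right-hand side less left-hand side, taken between the reactant and the product, each at its lowest located minimum; neither the kind of energy nor the level changes: each number is an electronic reaction energy at B3LYP-D3(BJ)/def2-SVP.

For the reaction energy in the gas phase the calculation returns -43.4 kcal/mol for the cyclopentyl member and -44.2 kcal/mol for the 3-fluorophenyl member; neither is named as the lower, since 0.8 kcal/mol is too close to call.

In a conductor-like polarizable continuum model of acetonitrile the reaction energy of the cyclopentyl member is -38.2 kcal/mol and that of the 3-fluorophenyl member -39.6 kcal/mol, so that the 3-fluorophenyl member lies 1.4 kcal/mol lower.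

Run the 3-fluorophenyl member's reaction forwards and the cyclopentyl member's backwards, on paper: the energy of that exchange is the 3-fluorophenyl member's reaction energy less the cyclopentyl member's.

As the medium changes, the cyclopentyl member's reaction energy shifts by +5.2 kcal/mol, the 3-fluorophenyl member's by +4.6 kcal/mol; that takes the difference from -0.8 kcal/mol to -1.4 kcal/mol: a change of 0.6 kcal/mol.

For this class the count runs over 123 pairs, which draw on 117 reactions: 0.5 kcal/mol is the median size of a difference's change, 4.3 kcal/mol that of a reaction energy's shift; in eight pairs out of ten the change is 0.9 kcal/mol or less; a lower member is named in the gas phase in 60 pairs; in the conductor-like model of acetonitrile that member stays lower in 38, gives way in none, and the call is too close in 22; the pairs counted for the class include this pair.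

For a pair of the class that was not counted, no correction is applied: the difference in the gas phase is taken over in the conductor-like model of acetonitrile, and eight times out of ten that misses by 0.9 kcal/mol or less; of the 60 ranked pairs the ranking survives in 38; for a single reaction energy the median shift is 4.3 kcal/mol: at least twice a difference's 0.5 kcal/mol; agreement between the two settings is counted; the accuracy of the continuum model is a separate matter.

Held against that rule, this pair's difference changes by 0.6 kcal/mol, within the rule's 0.9 kcal/mol; the call is too close in the gas phase; in the conductor-like model of acetonitrile the lower reaction energy belongs to the 3-fluorophenyl member.

How often such an estimate holds was counted on some computed cases of the class; for further cases it may hold less often.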